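Where between the open-chain reactant and the ring does the transition state of this step lie? The step as drawn is `COC[C:7]([C-:6](S(C)(=O)=O)[N+:1](C)=[CH2:3])=[O:2]>>COC[C:7]1=[C:6](S(C)(=O)=O)[N:1](C)[CH2:3][O:2]1`. As drawn, from left to right, this step is a ring closure of an acyl azomethine ylide to a 4-oxazoline.

In the reactant, N1 carries the formal positive charge and a methyl group, and it is double-bonded to C3. C3 is a methylene end, with two hydrogens and no other substituent. C6 carries the formal negative charge and is bonded to N1, to C7 and to a methylsulfonyl group. C7 is a carbonyl carbon: O2 is its oxygen and a methoxymethyl group is its remaining substituent. The chain through N1, C6 and C7 links C3 to O2. The product `COC[C:7]1=[C:6](S(C)(=O)=O)[N:1](C)[CH2:3][O:2]1` has a five-membered ring and no formal charges. Its ring is made of O2, C3, N1, C6 and C7.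

One bond forms: C3-O2. In the drawing, N1-C3 drops to a single bond, C7-O2 drops to a single bond, and C6-C7 rises to a double bond. This leaves open several questions. How long is the new contact at the transition state? How far has each of these bonds moved there? What happens to the charges on the two atoms that meet?

Throughout, bond orders are Wiberg bond orders in the IAO basis and charges are IAO charges, at B3LYP-D3(BJ)/def2-SVP. The calculation finds a C3-O2 distance of 2.01 Å at the transition state, set against a C3-O2 distance of 1.45 Å at the product end of the path. The same structure has a C3-O2 bond order of 0.40 at the transition state, and C3-O2 has covered 36% of the way to its product bond order. The bonds of the ring that change their order show a C6-C7 bond order of 1.43, an N1-C3 bond order of 1.43 and a C7-O2 bond order of 1.42.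

Now the two atoms that meet. O2 carries -0.50 e on O2 at the reactant end of the path and then -0.44 e on O2 at the transition state. C3 carries -0.11 e on C3 at the reactant end of the path and then -0.01 e on C3 at the transition state.

This settles the opening question: the transition state is early, and the path has a single stage.

How high is the climb to this point, and where does the step end? The setting, unless another is named: free energy (low modes after Grimme, 1 M), ωB97M-V/def2-TZVP//B3LYP-D3(BJ)/def2-SVP, the gas phase, with a barrier measured from the reactant at its lowest located minimum. On this footing, the ring closure has a 2.3 kcal/mol barrier at ωB97M-V/def2-TZVP//B3LYP-D3(BJ)/def2-SVP in the gas phase, in free energy (low modes after Grimme, 1 M), above the reactant at its lowest located minimum. The step closes with a -12.2 kcal/mol reaction energy at ωB97M-V/def2-TZVP//B3LYP-D3(BJ)/def2-SVP in the gas phase, in free energy (low modes after Grimme, 1 M), between the reactant and the product, each at its lowest located minimum.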